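`O=[C:5]=[CH2:1].COC[C:4]#[CH:8]>>COC[C:4]1=[CH:8][CH2:1][C:5]1=O`

`O=[C:5]=[CH2:1].N#C[C:4]#[CH:8]>>N#C[C:4]1=[CH:8][CH2:1][C:5]1=O`

Read from left to right, both reactions drawn here are of one class: each is a [2+2] cycloaddition of a ketene with an alkyne to a cyclobutenone.

Common to the methoxymethyl member and the cyano member is the ketene, the same molecule in each, with its methylene carbon C1 doubly bonded to the carbonyl carbon C5. Common as well is the terminal alkyne framework, with a hydrogen on C8 and a substituent on C4. Two bonds form in each reaction: C1-C8 and C5-C4. No bond breaks as drawn. C1-C5 drops to a single bond, and the triple bond C4-C8 becomes a double bond. The one group that differs stands directly on C4, an atom that gains a bond: a methoxymethyl group in the methoxymethyl member, a cyano group in the cyano member. Each product is a four-membered ring ketone. In that ring, C5 carries the oxygen and is bonded to C1 and C4, while C8 links C1 to C4, and the varied group stays on C4, next to the carbonyl carbon.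

No lower barrier is named where the two lie within 1.0 kcal/mol; no structure is optimised anew for either level: the geometries are those of B3LYP-D3(BJ)/def2-SVP; the numbers compared are electronic energies in the gas phase; both members' barriers are counted from the separated molecules.

At M06-2X/def2-TZVP the calculation gives 31.5 kcal/mol for the methoxymethyl member and 35.5 kcal/mol for the cyano member; the gap is 4.0 kcal/mol, and the lower barrier is the methoxymethyl member's.

The methoxymethyl member comes to a barrier of 30.1 kcal/mol at ωB97M-V/def2-TZVP, the cyano member to one of 34.8 kcal/mol; between the two lies a gap of 4.7 kcal/mol, the methoxymethyl member being the lower.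

The methoxymethyl member's barrier moves by -1.4 kcal/mol from M06-2X/def2-TZVP to ωB97M-V/def2-TZVP, the cyano member's by -0.7 kcal/mol; taken as the cyano member's barrier less the methoxymethyl member's, the gap is +4.0 kcal/mol at M06-2X/def2-TZVP and +4.7 kcal/mol at ωB97M-V/def2-TZVP, a move of 0.7 kcal/mol.

Over 68 counted pairs, made of 57 reactions of this class, the sizes of the moves have these medians: 0.6 kcal/mol for a barrier, 0.5 kcal/mol for a gap; for eight of ten gaps the move is 1.2 kcal/mol or less; of the 56 pairs whose gap is called at M06-2X/def2-TZVP, the order at ωB97M-V/def2-TZVP is the same in 56, the reverse in none and too close to call in none; this pair is among those counted.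

For a further pair of this class, what the gap is at M06-2X/def2-TZVP serves as the estimate at ωB97M-V/def2-TZVP, and eight of ten stay within 1.2 kcal/mol of that; a barrier by itself moves by 0.6 kcal/mol in the median, more than a gap (0.5 kcal/mol) but less than twice as far; none of these numbers says how accurate either level is.

Worked on this pair: a move of 0.7 kcal/mol, within the allowance of 1.2 kcal/mol; the methoxymethyl member has the lower barrier at M06-2X/def2-TZVP and at ωB97M-V/def2-TZVP alike: the order holds.

How often such an estimate holds was counted on some computed cases of the class; for further cases it may hold less often.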